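Look at the two partners as drawn before anything else. `C[N:6]=[N+:9]=[N-:8]` is an azide with three nitrogens in a row: N6 carries a methyl group, N9 sits in the middle, and N8 at the open end carries no group. `COCC[C:5]#[CH:2]` is a terminal alkyne: C5 carries a methoxyethyl chain, with the ether oxygen two carbons away from the triple bond, and C2 carries a hydrogen. So each partner has one substituted end and one bare end.

The two ends of the azide have to bond to the two alkyne carbons, and N6, N9, N8, C5 and C2 then close into a ring of five atoms. There are two ways to line the partners up. One option is `C[N:6]=[N+:9]=[N-:8].COCC[C:5]#[CH:2]>>COCC[c:5]1[n:8][n:9][n:6](C)[cH:2]1`. Here N6-C2 forms and N8-C5 forms. The methyl on N6 and the chain on C5 end up with C2 between them in `COCCc1cn(C)nn1`, and this is the substituted carbon at terminal nitrogen path. The other option is `C[N:6]=[N+:9]=[N-:8].COCC[C:5]#[CH:2]>>COCC[c:5]1[n:6](C)[n:9][n:8][cH:2]1`. Here N6-C5 forms and N8-C2 forms. The methyl on N6 and the chain on C5 stand on neighbouring ring atoms in `COCCc1cnnn1C`, and this is the substituted carbon at substituted nitrogen path.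

From these drawings alone one would expect no strong electronic push either way. The forecaster reasoned that the chain and the methyl group would be mild influences and that the ether oxygen would stand too remote to matter. The forecaster thought that the two groups would already sit close together at the transition state of the substituted carbon at substituted nitrogen path. It reasoned that this path would also give the poorer orbital match. It reasoned that non-adjacent ring positions would relieve that contact on the other path. The forecaster expected that the substituted carbon at terminal nitrogen path would have the lower barrier. It also guessed a size for the gap, because the groups were small and the electronic bias weak.

Here the level is ωB97M-V/def2-TZVP//B3LYP-D3(BJ)/def2-SVP in the gas phase, energies are told in electronic energy and a barrier is measured from the separated molecules, save where something else is named. The blind forecast that the substituted carbon at terminal nitrogen path would have the lower barrier holds: the barrier in electronic energy above the separated molecules at ωB97M-V/def2-TZVP//B3LYP-D3(BJ)/def2-SVP in the gas phase on the substituted carbon at substituted nitrogen path, 22.3 kcal/mol, is higher than that on the substituted carbon at terminal nitrogen path, 20.2 kcal/mol. On the size of the difference, the blind forecast of 1.2 kcal/mol for the gap by which the substituted carbon at terminal nitrogen path would lie below the other, both barriers taken in electronic energy above the separated molecules at ωB97M-V/def2-TZVP//B3LYP-D3(BJ)/def2-SVP in the gas phase, came out 0.9 kcal/mol too small, which counts as a hit. The substituted carbon at terminal nitrogen path is favoured over the substituted carbon at substituted nitrogen path, of the paths computed, and the barrier in electronic energy above the separated molecules at ωB97M-V/def2-TZVP//B3LYP-D3(BJ)/def2-SVP in the gas phase of the substituted carbon at substituted nitrogen path lies 2.1 kcal/mol above that of the substituted carbon at terminal nitrogen path.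

What do the two transition states look like? In each, the reacting atoms form a ring of five atoms. By bond order is meant the Wiberg bond order in the IAO basis, by charge the IAO charge, at B3LYP-D3(BJ)/def2-SVP. Position along the path comes next: the transition state is early in both paths. Then the question of how the two new bonds share the work. At the transition state of the substituted carbon at terminal nitrogen path, N6-C2 and N8-C5 are about equally far along, and at the transition state of the substituted carbon at substituted nitrogen path, N8-C2 and N6-C5 are about equally far along. Set side by side, the synchronicity at the transition state of the substituted carbon at terminal nitrogen path, 0.98, is larger than that at the transition state of the substituted carbon at substituted nitrogen path, 0.92. The two paths are about the same in the mean share of their change in bond order that the two forming bonds have made, the charge on N6 and the charge on N8, all at the transition state.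

The alkyne carbons come next, and the calculation shows a charge of -0.21 e on C2 at the transition state of the substituted carbon at terminal nitrogen path and a charge of -0.04 e on C5. For the other pairing it has a charge of 0.00 e on C5 at the transition state of the substituted carbon at substituted nitrogen path and a charge of -0.24 e on C2.

For the finished rings, the reaction energy in electronic energy between the separate, relaxed molecules of the two sides at ωB97M-V/def2-TZVP//B3LYP-D3(BJ)/def2-SVP in the gas phase on the substituted carbon at terminal nitrogen path, -76.1 kcal/mol, and that on the substituted carbon at substituted nitrogen path, -76.4 kcal/mol, are about the same. Back at the barriers once more, the barrier in electronic energy above the separated molecules at B3LYP-D3(BJ)/def2-SVP in the gas phase on the substituted carbon at substituted nitrogen path, 15.9 kcal/mol, is higher than that on the substituted carbon at terminal nitrogen path, 14.7 kcal/mol.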